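What does "the barrier" of the step below mean, when one saddle point can be quoted as several correct numbers? The step as drawn is `Cl[C:5]([CH:3]=[C:8]=[O:10])=[O:2].FC(F)(F)[C:4]#[CH:6]>>FC(F)(F)[c:4]1[c:8](=[O:10])[cH:3][c:5](Cl)[o:2][cH:6]1`. In `[O:10]=[C:8]=[CH:3][C:5](=[O:2])Cl`, C5 bears chlorine and a double bond to O2. C5 is joined to C3, which carries a hydrogen, and C3 is double-bonded to C8, which is double-bonded to O10 as well. In `[CH:6]#[C:4]C(F)(F)F`, the triple bond C6-C4 has a hydrogen on C6 and the trifluoromethyl group on C4. Two bonds form, O2-C6 and C8-C4, so the ends of the chain O2, C5, C3, C8 are tied to the two alkyne carbons. The product `[O:10]=[c:8]1[cH:3][c:5](Cl)[o:2][cH:6][c:4]1C(F)(F)F` has a six-membered ring with one oxygen in it. Within that ring, O2-C5 drops to a single bond, C3-C8 drops to a single bond, C6-C4 drops to a double bond and C5-C3 rises to a double bond. The step drawn here, read from left to right, is a [4+2] cycloaddition of an alpha-oxoketene with an alkyne to a 4H-pyran-4-one.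

How high does the saddle point of this step stand above the starting molecules? And what becomes of that figure when the energy method changes while the structures stay as they are? Any answer needs a stated convention: unless something else is named, an energy here is an electronic energy at ωB97M-V/def2-TZVP on geometries from B3LYP-D3(BJ)/def2-SVP in the gas phase, and a barrier is counted from the separated molecules. On that footing, the step has a barrier in electronic energy above the separated molecules at ωB97M-V/def2-TZVP//B3LYP-D3(BJ)/def2-SVP in the gas phase that comes to 24.9 kcal/mol.

That figure is one of several for the same saddle point. Keeping the structures of the saddle point and of the minima on both sides as B3LYP-D3(BJ)/def2-SVP gave them, the barrier in electronic energy above the separated molecules in the gas phase is 17.8 kcal/mol at B3LYP-D3(BJ)/def2-SVP, 24.8 kcal/mol at M06-2X/6-311+G(d,p), 21.3 kcal/mol at M06-2X/6-31G(d) and 24.9 kcal/mol at ωB97M-V/def2-TZVP. Two of these levels can be set directly against the level that supplied the geometries. In electronic energy in the gas phase, the change from B3LYP-D3(BJ)/def2-SVP to M06-2X/6-311+G(d,p)//B3LYP-D3(BJ)/def2-SVP raises the barrier, counted from the separated molecules, by 7.0 kcal/mol. Alongside it, in electronic energy in the gas phase, the change from B3LYP-D3(BJ)/def2-SVP to M06-2X/6-31G(d)//B3LYP-D3(BJ)/def2-SVP raises the barrier, counted from the separated molecules, by 3.5 kcal/mol.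

Where does the step lead? The path ends with a reaction energy of -49.9 kcal/mol in electronic energy between the minima at the two ends of the path at B3LYP-D3(BJ)/def2-SVP in the gas phase. The step closes with a reaction energy of -46.3 kcal/mol in electronic energy between the minima at the two ends of the path at ωB97M-V/def2-TZVP//B3LYP-D3(BJ)/def2-SVP in the gas phase.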